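`CCC[C:8]1=[C:3](C(F)(F)F)[C@H:6]2CC[C@@H:1]1[C:7]2=[O:9]>>CCC[C:8]1=[CH:1]CC[CH:6]=[C:3]1C(F)(F)F.[C-:7]#[O+:9]`

`N#Cc1cccc([C:8]2=[C:3](C(F)(F)F)[C@H:6]3CC[C@@H:1]2[C:7]3=[O:9])c1>>N#Cc1cccc([C:8]2=[CH:1]CC[CH:6]=[C:3]2C(F)(F)F)c1.[C-:7]#[O+:9]`

Read from left to right, both reactions drawn here are of one class: each is a cheletropic loss of carbon monoxide from a cyclic ketone to a diene.

Same in the propyl member and the 3-cyanophenyl member: the reactant is a bridged bicyclic ketone built on a six-membered carbon ring, with a one-carbon bridge spanning that ring. C7 is the carbonyl carbon of the bridge, O9 is its oxygen, and C1 and C6 are the two bridgehead carbons it joins. Going round the ring from C1, the atoms are C8, C3, C6, then two methylene groups back to C1. C3-C8 is the ring double bond, and C3 carries a trifluoromethyl group in both reactants.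

Two bonds break, C6-C7 and C1-C7, and none forms as drawn. C3-C8 drops to a single bond, while C6-C3 and C8-C1 each rise to a double bond and C7-O9 rises to a triple bond.

The one change is the group on C8: a propyl chain in the propyl member, and a benzene ring in the 3-cyanophenyl member, with the cyano group meta to the ring carbon bound to C8. This group sits directly on C8, an atom of the reactant's double bond, and C8 is bonded to C1, which loses its bond to C7.

Each reaction gives two products: carbon monoxide, made of C7 and O9, and a cyclohexadiene that keeps the trifluoromethyl group on C3, the varied group on C8 and the two methylene groups between C1 and C6.

No structure is optimised anew for the other kind of energy: geometries and harmonic frequencies are those of B3LYP-D3(BJ)/def2-SVP; the numbers compared are barriers at B3LYP-D3(BJ)/def2-SVP in the gas phase; no lower barrier is named where the two lie within 1.0 kcal/mol; a barrier means, for both members, the height above the reactant at its lowest located minimum; for the free energies every molecule counts as an ideal gas at 1 atm and 298.15 K.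

The propyl member's barrier stands at 35.7 kcal/mol and the 3-cyanophenyl member's at 35.0 kcal/mol in electronic energy; with 0.7 kcal/mol between the two, the barriers are too close to call.

In free energy the barrier is 32.9 kcal/mol for the propyl member and 31.4 kcal/mol for the 3-cyanophenyl member; between the two lies a gap of 1.5 kcal/mol, the 3-cyanophenyl member being the lower.

From electronic energy to free energy the propyl member's barrier moves by -2.8 kcal/mol and the 3-cyanophenyl member's by -3.6 kcal/mol: the gap (the 3-cyanophenyl member's barrier less the propyl member's) goes from -0.7 kcal/mol to -1.5 kcal/mol and so moves by 0.8 kcal/mol.

With 320 pairs of 264 reactions of this class counted, a single barrier moves by a median of 3.0 kcal/mol, the gap of a pair by a median of 0.3 kcal/mol, signs left aside; eight of ten gaps stay within 0.8 kcal/mol; of the 131 pairs whose gap is called in electronic energy, the order in free energy is the same in 111, the reverse in none and too close to call in 20; this pair is one of those counted.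

As for a further pair of this class, what the gap is in electronic energy serves as the estimate in free energy, and eight of ten stay within 0.8 kcal/mol of that; against a gap's 0.3 kcal/mol, a barrier's own median move is 3.0 kcal/mol: twice as much or more; these numbers leave aside how near the harmonic treatment comes to the truth.

This pair's own move of the gap, 0.8 kcal/mol, lies within the 0.8 kcal/mol that covers eight cases of ten; the order of the two is too close to call in electronic energy and called in free energy, with the 3-cyanophenyl member the lower.

How often such an estimate holds was counted on some computed cases of the class; for further cases it may hold less often.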